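Student: If I quote a barrier for this ring opening, how much does the number depend on the level at which it is evaluated?

Let us begin with the molecule itself, `C[C:5]1=[N:4][CH:7]=[C:2](O)[CH2:6]1`. It is a ring of five atoms as drawn: C5, N4, C7, C2 and C6. C5 carries a methyl group and is drawn with a double bond to N4. C2 carries a hydroxyl group and is drawn with a double bond to C7. C6 is a methylene group that sits between C2 and C5, joined to each by a single bond.

Now look at the product, `C[C-:5]=[N+:4]=[CH:7][C:2](O)=[CH2:6]`. It is an open chain, so one ring bond has to go. C6-C5 breaks. C6-C2 rises to a double bond, which leaves C6 as a terminal methylene end beside the carbon that bears the hydroxyl group. C2-C7 drops to a single bond, and C7-N4 rises to a double bond. In the product as drawn, N4 has a formal positive charge and C5, still bearing its methyl group, a formal negative charge. At the saddle point the reacting atoms form a ring of five atoms.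

The saddle point and the minima on both sides of it were optimised at B3LYP-D3(BJ)/def2-SVP; each other level is a single point on those geometries. Two questions are open. What happens to the barrier when the energy is evaluated at one of the other levels? And how high is the barrier at each of them?

A convention comes before any energy: unless something else is named, an energy here is an electronic energy at B3LYP-D3(BJ)/def2-SVP in the gas phase, and a barrier is counted from the minimum at the reactant end of the path.

Take the shifts in turn, beginning with the level that keeps the basis set. In electronic energy in the gas phase, the change from B3LYP-D3(BJ)/def2-SVP to B3LYP/def2-SVP//B3LYP-D3(BJ)/def2-SVP moves the barrier, counted from the minimum at the reactant end of the path, by 0.2 kcal/mol, which counts as about the same. Next comes the level whose name differs throughout. In electronic energy in the gas phase, the change from B3LYP-D3(BJ)/def2-SVP to M06-2X/def2-TZVP//B3LYP-D3(BJ)/def2-SVP raises the barrier, counted from the minimum at the reactant end of the path, by 5.0 kcal/mol.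

With the shifts in hand, we turn to the heights themselves, in that order of levels: the barrier in electronic energy above the minimum at the reactant end of the path in the gas phase, always with the saddle point and the minima on both sides as optimised at B3LYP-D3(BJ)/def2-SVP, comes to 53.3 kcal/mol at B3LYP-D3(BJ)/def2-SVP, 53.6 kcal/mol at B3LYP/def2-SVP and 58.4 kcal/mol at M06-2X/def2-TZVP.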